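The question is which bonds change in the step `Clc1cc(C[N:3](C2CCNCC2)CC)c(cc1)C#N.[CH3:5][Br:8]>>CC[N@@+:3](Cc1cc(Cl)ccc1C#N)(C1CCNCC1)[CH3:5].[Br-:8]`, what the transition state looks like, and how high the barrier is.

N3-C5 has to form and C5-Br8 has to break. In kind, the step is a displacement of halide from an alkyl halide by a tertiary amine. In the substrate, N3 carries three carbon substituents: an ethyl group, a methylene group linked to the aryl ring, and a carbon of the saturated ring. The aryl ring bears a chlorine and a cyano group. The saturated ring is six-membered and holds a second nitrogen, which bears a hydrogen and takes no part in the drawn step. In the bromomethane, C5 carries three hydrogens and Br8. In the product, C5 is the fourth carbon on N3, which bears a formal positive charge, and Br8 is a bromide anion.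

How long are the two reacting bonds at the transition state? The calculation finds 1.98 Å for N3-C5 and 2.44 Å for C5-Br8 in the transition state. Beside these stand C5-Br8 measuring 1.94 Å in the path's first minimum and N3-C5 measuring 1.50 Å at the end of the path.

How much bonding do N3-C5 and C5-Br8 have at that saddle point? Here, the charges and the Wiberg bond orders come from GFN2-xTB. The optimised structure shows a bond order of 0.36 for N3-C5 in the transition state and a bond order of 0.58 for C5-Br8.

Which partner gives electrons? The substrate has given up charge at the transition state, and the bromomethane has taken up charge at the transition state.

How large is the barrier? Behind both geometries and energies stands a neural network potential, OrbMol v2. For the energy, gas-phase electronic energy is meant, measured from the isolated molecules, if nothing else is said. This step has a barrier that comes to 24.6 kcal/mol. The barrier rests on one starting conformer. The potential aims to copy ωB97M-V with def2-TZVPD.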